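`CC(C)[C:3](C)=[C:4]=O.CCC[CH:5]=[O:1]>>CCC[C@@H:5]1[C@@:3](C)(C(C)C)[C:4](=O)[O:1]1`

`CC(C)[C:3](C)=[C:4]=O.FC(F)[CH:5]=[O:1]>>CC(C)[C@:3]1(C)[C:4](=O)[O:1][C@H:5]1C(F)F`

The pair shown is made of two reactions of a single class: each time, from left to right as drawn, a [2+2] cycloaddition of a ketene with a carbonyl compound to a beta-lactone.

The propyl member and the difluoromethyl member start from the same ketene, whose C3 carries a methyl and an isopropyl group and is double-bonded to C4, which also carries a doubly bonded oxygen. The partner on the left-hand side of each is an aldehyde, with C5 double-bonded to O1 and bearing one hydrogen. The right-hand side of each reaction is a single molecule that holds a four-membered ring. That ring runs from C3 to C4, on to O1, on to C5 and back to C3. Two bonds are new on the right-hand side: C3-C5 forms, and C4-O1 forms. The reacting double bonds on the left-hand side are gone: C3-C4 drops to a single bond, and C5-O1 drops to a single bond. The one group that is changed stands on C5: the propyl member has a propyl group there, the difluoromethyl member a difluoromethyl group. On the left-hand side the group sits on the aldehyde carbon C5, and on the right-hand side on the ring carbon C5. In both members it is attached directly to an atom whose bonds change.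

The four numbers rest on the structures optimised at B3LYP-D3(BJ)/def2-SVP; a reaction energy is, for both members, the difference between the separate, relaxed molecules of the two sides, left-hand side subtracted from right-hand side; two reaction energies within 1.0 kcal/mol of each other are too close to call; otherwise the more negative one is named as the lower; neither the kind of energy nor the medium changes: each number is an electronic reaction energy in the gas phase.

At M06-2X/def2-TZVP the reaction energy of the propyl member is -33.7 kcal/mol and that of the difluoromethyl member -39.2 kcal/mol; the difference comes to 5.5 kcal/mol, and the lower value belongs to the difluoromethyl member.

Taken at ωB97M-V/def2-TZVP, the reaction energy is -36.0 kcal/mol in the propyl member's case and -40.9 kcal/mol in the difluoromethyl member's: the difluoromethyl member is lower in reaction energy by 4.9 kcal/mol.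

The difluoromethyl member's reaction energy less the propyl member's equals the energy of an exchange on paper, in which the difluoromethyl member's reaction runs forwards and the propyl member's backwards.

Between M06-2X/def2-TZVP and ωB97M-V/def2-TZVP the shifts in reaction energy are -2.3 kcal/mol for the propyl member, -1.7 kcal/mol for the difluoromethyl member; the difference reads -5.5 kcal/mol at M06-2X/def2-TZVP and -4.9 kcal/mol at ωB97M-V/def2-TZVP and so changes by 0.6 kcal/mol.

Within the class (461 counted pairs from 357 reactions), signs aside, the median is 1.6 kcal/mol for a reaction energy's shift and 0.3 kcal/mol for a difference's change, and 0.5 kcal/mol bounds the change in eight pairs out of ten; ranking is possible at M06-2X/def2-TZVP for 388 pairs: at ωB97M-V/def2-TZVP the ranking comes out the same in 384, opposite in none, too close to call in 4; this pair was itself counted for the class.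

For one more pair from the class, the difference at M06-2X/def2-TZVP is kept as the estimate at ωB97M-V/def2-TZVP, with 0.5 kcal/mol either way covering eight cases out of ten; of the 388 ranked pairs the ranking survives in 384; one reaction energy alone shifts by 1.6 kcal/mol in the median, at least double the 0.3 kcal/mol of a difference; the counts compare one setting with the other and give no verdict on either level.

Held against that rule, this pair's difference changes by 0.6 kcal/mol, outside the rule's 0.5 kcal/mol; the ranking is the same both times: the difluoromethyl member lies lower at M06-2X/def2-TZVP and at ωB97M-V/def2-TZVP.

How often such an estimate holds was counted on some computed cases of the class; for further cases it may hold less often.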